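What lay open to the forecaster was the drawing of the step, with the bonds that change marked; what lay hidden was every number of the calculation. The drawing is this: `CC(C)OC(=O)N1CCC(Oc2ncnc3c2CCN3c2ccc([S@@:7]([CH2:5][CH:1]=[CH2:2])=[O:4])c(F)c2)CC1>>[O:4]([CH2:2][CH:1]=[CH2:5])[S:7]c1ccc(cc1F)N1c2ncnc(c2CC1)OC1CCN(CC1)C(OC(C)C)=O`. In kind, the step is a [2,3]-sigmatropic shift of an allyl sulfoxide.

What can be read off it? In the reactant, S7 carries O4, the fluorinated aryl ring and the allyl group, which is bonded through C5. In the product, O4 sits between S7 and C2, and the double bond lies between C1 and C5. C2-O4 forms and C5-S7 breaks. S7-O4 and C2-C1 each drop to a single bond, and C1-C5 becomes double. What has to be known next? How high the barrier is, and how long the two changing bonds are at the saddle point. The drawing alone gives neither.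

The forecaster reasoned that the polarised sulfur-oxygen bond gave O4 real nucleophilic character. It judged the carbon-sulfur bond to be weak. It inferred the height of the barrier from the slow racemisation of such sulfoxides. It argued that the para nitrogen and the ortho fluorine on the aryl ring would roughly cancel. It assumed the piperidine, carbamate and pyrimidine portions to be spectators. The forecaster expected the transition state to be fairly late in the cleavage of C5-S7, since the product should lie above the reactant and that bond should be long and soft. The forecaster expected C2-O4 to be long but well developed there, since this weakly bound ring should need both ends in contact.

Coordinates and energies come from the neural network potential OrbMol v2. The measure is gas-phase electronic energy, from the path's first minimum.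

How high, then, is the barrier? The reactant faces a 25.5 kcal/mol barrier. The blind forecast of 21.0 kcal/mol for the barrier was 4.5 kcal/mol too low. How do reactant and product compare in energy? The calculation shows a reaction energy that comes to 1.8 kcal/mol from one end of the path to the other. The path was traced from one initial conformer.

Now the bonds. GFN2-xTB provided the Wiberg bond orders. How far have the neighbouring bonds moved? The computed structure shows an S7-O4 bond order of 1.58 at the saddle, a C1-C5 bond order of 1.53 and a C2-C1 bond order of 1.41.

That leaves the two bonds that matter most to the question, and each needs two measures. For the bond that breaks, the computed structure has a C5-S7 bond order of 0.34. Its lengths come to a C5-S7 distance of 1.84 Å at the start of the path and a C5-S7 distance of 2.43 Å at the saddle. The forecast of 2.38 Å for C5-S7 ended up 0.05 Å too short.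

And the bond that forms? Here the computation gives a C2-O4 bond order of 0.38. Its lengths come to a C2-O4 distance of 1.44 Å at the end of the path and a C2-O4 distance of 1.97 Å at the saddle. The guess of 2.05 Å for C2-O4 turned out 0.08 Å too long. The potential aims to copy ωB97M-V/def2-TZVPD. To match DFT on like steps, the energy of the saddle point was lowered by three tenths of a kcal/mol.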